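I start with the ring in `Brc1ccccc1[C:5]1=[CH:8][C:1](=[O:2])[C:7](=[O:10])[O:6]1`. C7 carries O10 as a carbonyl group and is bonded to O6 and C1. C1 carries O2 as a carbonyl group as well. C8 carries one hydrogen. C5 carries the bromophenyl group and is double-bonded to C8. The furandione ring has five atoms.

I write the whole step: `Brc1ccccc1[C:5]1=[CH:8][C:1](=[O:2])[C:7](=[O:10])[O:6]1>>Brc1ccccc1[C:5]([CH:8]=[C:1]=[O:2])=[O:6].[C-:7]#[O+:10]`. The step drawn here, read from left to right, is a loss of carbon monoxide from a furan-2,3-dione to an alpha-oxoketene.

Two bonds break: O6-C7 and C7-C1. So C7 departs with O10 as carbon monoxide. O6-C5 rises to a double bond. C8-C5 drops to a single bond. C1-C8 rises to a double bond, and C7-O10 to a triple bond. That settles the bookkeeping.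

Now, how hard is the breakup? The forecaster reasoned that the C7-C1 bond would be weak and polarized. It thought the adjacent carbonyl groups would make cleavage easier than in a generic carbon-carbon bond. The forecaster expected the conjugated aryl ketone to stabilize the developing ketene. The bromophenyl group was expected to act as a spectator.

And the balance of the step? The forecaster argued that breaking a carbon-carbon and a carbon-oxygen bond would cost much. It reasoned that the triple bond of carbon monoxide and the new double bonds would largely repay that cost. The forecaster concluded that the balance would stay modestly uphill.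

Now I need numbers. Unless something else is named, an energy here is an electronic energy at ωB97M-V/def2-TZVP on geometries from B3LYP-D3(BJ)/def2-SVP in the gas phase and a barrier is counted from the reactant at its lowest located minimum.

The calculation gives a barrier that comes to 27.8 kcal/mol above the reactant at its lowest located minimum, in electronic energy at ωB97M-V/def2-TZVP//B3LYP-D3(BJ)/def2-SVP in the gas phase. The blind forecast of 31.0 kcal/mol for the barrier in electronic energy above the reactant at its lowest located minimum at ωB97M-V/def2-TZVP//B3LYP-D3(BJ)/def2-SVP in the gas phase was 3.2 kcal/mol too high.

I keep the geometries and change the level: the barrier in electronic energy above the reactant at its lowest located minimum in the gas phase, always with the saddle point and the minima on both sides as optimised at B3LYP-D3(BJ)/def2-SVP, comes to 28.8 kcal/mol at B3LYP-D3(BJ)/def2-SVP, 27.2 kcal/mol at B3LYP-D3(BJ)/6-31G(d), 29.4 kcal/mol at ωB97X-D/def2-TZVP and 27.8 kcal/mol at ωB97M-V/def2-TZVP. I take each shift in turn. From B3LYP-D3(BJ)/def2-SVP to B3LYP-D3(BJ)/6-31G(d)//B3LYP-D3(BJ)/def2-SVP the barrier, counted from the reactant at its lowest located minimum, falls by 1.6 kcal/mol; both barriers are in electronic energy in the gas phase. From B3LYP-D3(BJ)/def2-SVP to ωB97X-D/def2-TZVP//B3LYP-D3(BJ)/def2-SVP the barrier, counted from the reactant at its lowest located minimum, moves by 0.6 kcal/mol: the two values count as about the same; both barriers are in electronic energy in the gas phase.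

Now I go to where the step leads. The path has a reaction energy that comes to 11.6 kcal/mol between the minima at the two ends of the path, in electronic energy at ωB97M-V/def2-TZVP//B3LYP-D3(BJ)/def2-SVP in the gas phase. The geometry's level assigns a reaction energy that comes to 19.0 kcal/mol between the minima at the two ends of the path, in electronic energy at B3LYP-D3(BJ)/def2-SVP in the gas phase. I then note a reaction energy that comes to 13.6 kcal/mol between the separate, relaxed molecules of the two sides, in electronic energy at ωB97M-V/def2-TZVP//B3LYP-D3(BJ)/def2-SVP in the gas phase. The blind forecast of 6.0 kcal/mol for the reaction energy in electronic energy between the separate, relaxed molecules of the two sides at ωB97M-V/def2-TZVP//B3LYP-D3(BJ)/def2-SVP in the gas phase was 7.6 kcal/mol too low.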